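`C[Si](C)(C)[C@H:4]1[CH:9]=[CH:2][O:7]1>>C[Si](C)(C)/[CH:4]=[CH:9]/[CH:2]=[O:7]`

`CC(=O)[C@@H:4]1[CH:9]=[CH:2][O:7]1>>CC(=O)/[CH:4]=[CH:9]/[CH:2]=[O:7]`

One class holds both reactions shown: taken from left to right as drawn, either one is a four-electron ring opening of a 2H-oxete.

The trimethylsilyl member and the acetyl member share one core: on the left-hand side of each stands a four-membered ring holding one oxygen and one carbon-carbon double bond. Within that ring, O7 is joined to C4 and C2, C2 is double-bonded to C9, and C9 is joined to C4. On the right-hand side of each stands an open chain of C4, C9, C2 and O7, with O7 at one end. O7-C4 breaks, and the ring is gone. C2-O7 rises to a double bond, C9-C4 rises to a double bond, and C2-C9 drops to a single bond. The one group that is changed stands on C4: trimethylsilyl in the one member, acetyl in the other. On the left-hand side, C4 is the ring carbon that loses its bond to O7. On the right-hand side, the group is on the same atom, now a carbon of the double bond C9-C4 at the other end of the chain.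

The four reaction energies are electronic energies, computed for the gas phase; which member has the lower, that is the more negative, reaction energy is said only for differences above 1.0 kcal/mol; structures are not part of the comparison: reactants and products are those optimised at B3LYP-D3(BJ)/def2-SVP for both levels; both reaction energies are defined alike: the difference between the reactant and the product, each at its lowest located minimum, with the left-hand side subtracted.

The reaction energies at M06-2X/def2-TZVP are -27.1 kcal/mol (the trimethylsilyl member) and -25.4 kcal/mol (the acetyl member): the trimethylsilyl member is lower in reaction energy by 1.7 kcal/mol.

For the reaction energy at ωB97M-V/def2-TZVP the calculation returns -27.5 kcal/mol for the trimethylsilyl member and -25.6 kcal/mol for the acetyl member; the difference comes to 1.9 kcal/mol, and the lower value belongs to the trimethylsilyl member.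

The difference, the acetyl member's reaction energy less the trimethylsilyl member's, is what a formal exchange would cost or give: the acetyl member's reaction forwards together with the trimethylsilyl member's backwards.

The trimethylsilyl member's reaction energy shifts by -0.4 kcal/mol between M06-2X/def2-TZVP and ωB97M-V/def2-TZVP; the acetyl member's shifts by -0.2 kcal/mol: the difference goes from +1.7 kcal/mol to +1.9 kcal/mol, a change of 0.2 kcal/mol.

Within the class (368 counted pairs from 264 reactions), by size, reaction energies shift by 0.3 kcal/mol in the median and differences change by 0.4 kcal/mol; eight in ten differences change by no more than 0.8 kcal/mol; 296 pairs can be ranked at M06-2X/def2-TZVP, and at ωB97M-V/def2-TZVP the ranking is unchanged in 280, reversed in none and lost, as too close, in 16; this pair was itself counted.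

If a further pair from the class is to be judged, take the difference at ωB97M-V/def2-TZVP to be its value at M06-2X/def2-TZVP: within 0.8 kcal/mol of that value eight times out of ten; the lower member stays the lower in 280 of 296 pairs that can be ranked; in this class one reaction energy alone shifts no more than a difference changes: 0.3 kcal/mol against 0.4 kcal/mol in the median; whether either level is right in itself, these counts do not say.

In this pair the difference changes by 0.2 kcal/mol, within the rule's 0.8 kcal/mol; at M06-2X/def2-TZVP as at ωB97M-V/def2-TZVP, the lower reaction energy belongs to the trimethylsilyl member.

How often such an estimate holds was counted on some computed cases of the class; for further cases it may hold less often.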